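`C[O:8][C:2](=[O:4])/[C:5](N)=[CH:1]/N`

Student: What does putting an amino group on C5 do to the barrier of this methoxy shift?

Let us begin with the drawn structures. The amino member starts from `C[O:8][C:2](=[O:4])/[C:5](N)=[CH:1]/N` and the hydrogen member from `C[O:8][C:2](=[O:4])/[CH:5]=[CH:1]/N`. In each of them O8 carries a methyl group and is bonded to the ester carbon C2, which also bears the carbonyl oxygen O4. C2 is joined to C5, and C5 is joined by a double bond to C1, which carries an amino group of its own. The step written out for the amino member is `C[O:8][C:2](=[O:4])/[C:5](N)=[CH:1]/N>>C[O:8][C@@H:1](N)[C:5](N)=[C:2]=[O:4]`. The bond C2-O8 breaks and the bond C1-O8 forms, and C1, C5, C2 and O8 make up a ring of four atoms at the transition state. The one position that varies is C5. It sits between C1 and C2, next to both carbons that trade O8, and it neither receives nor gives up that oxygen.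

What would one expect from this alone? The forecaster pictured positive character at the transition state on C2 and C1, with C5 as the node between them. It reasoned that a donor at that node would not steady this charge and might unsettle it somewhat. The forecaster argued that an amino group on C5 should stabilize the starting enamine ester through conjugation with the carbonyl group, but was mistaken about that conjugation: this amino group can donate into the C1-C5 double bond, not into the carbonyl. It thought that the same group would sit uncomfortably on the ketene of the product. The amino member was therefore expected to face the harder climb.

Now we need energies, and a convention for them: the level is ωB97M-V/def2-TZVP//B3LYP-D3(BJ)/def2-SVP in the gas phase and the energies are given in electronic energy, unless something else is named; a barrier is counted from the minimum at the reactant end of the path. The calculation gives the effect of the change directly: the barrier in electronic energy above the minimum at the reactant end of the path at ωB97M-V/def2-TZVP//B3LYP-D3(BJ)/def2-SVP in the gas phase of the amino member lies 5.6 kcal/mol above that of the hydrogen member. On the order of the two barriers: the blind forecast that the hydrogen member would have the lower barrier holds: the barrier in electronic energy above the minimum at the reactant end of the path at ωB97M-V/def2-TZVP//B3LYP-D3(BJ)/def2-SVP in the gas phase for the hydrogen member, 50.3 kcal/mol, is lower than that for the amino member, 55.9 kcal/mol. On the size of the gap: the blind forecast of 4.0 kcal/mol for the gap by which the hydrogen member would lie below the other, both barriers taken in electronic energy above the minimum at the reactant end of the path at ωB97M-V/def2-TZVP//B3LYP-D3(BJ)/def2-SVP in the gas phase, came out 1.6 kcal/mol too small, which counts as a hit.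

Next, look at each transition state. For the words used there, by bond order is meant the Wiberg bond order in the IAO basis, by charge the IAO charge, at B3LYP-D3(BJ)/def2-SVP. As for its place on the path, the transition state is central in both members. C5 is bonded to C2, the carbon that O8 leaves. There the calculation finds that the charge on C2 at the transition state of the amino member, 0.40 e, is more negative than that at the transition state of the hydrogen member, 0.44 e. For the other quantities, the two members are about the same in the mean share of their change in bond order that the two forming and breaking bonds have made, the charge on C1, the charge on O8 and the synchronicity, all at the transition state. Finally, where the step ends: the reaction energy in electronic energy between the minima at the two ends of the path at ωB97M-V/def2-TZVP//B3LYP-D3(BJ)/def2-SVP in the gas phase for the hydrogen member, 29.1 kcal/mol, is lower than that for the amino member, 40.5 kcal/mol.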